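Read `FC(F)(F)c1ccc([C@@H:6]([CH:8]=[CH2:7])[O:3][C:9](C(Cl)(Cl)Cl)=[NH:1])cc1>>FC(F)(F)c1ccc(/[CH:6]=[CH:8]/[CH2:7][NH:1][C:9](C(Cl)(Cl)Cl)=[O:3])cc1` for the groups on and next to the reacting atoms. As drawn, from left to right, this step is a [3,3]-sigmatropic rearrangement of an allylic imidate to an amide (the Overman type).

On the left stands the imidate. C6 bears one hydrogen, O3, a benzene ring with a trifluoromethyl group para to C6, and a vinyl group. The inner carbon of that vinyl group is C8, which carries one hydrogen, and its methylene end is C7. O3 links C6 to C9. C9 bears a trichloromethyl group and is double-bonded to N1, and N1 carries one hydrogen. As drawn, C6 is a stereocentre, and the chain of six atoms N1, C9, O3, C6, C8, C7 has a double bond at each end.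

On the right stands the amide, an open chain that runs from the benzene ring through C6, C8 and C7 to N1 and on to C9. The new bond is N1-C7, between the nitrogen and the methylene end of the vinyl group. O3-C6 breaks, and O3 stays on C9. C9-O3 rises to a double bond, and N1-C9 drops to a single bond. At the other end of the chain, C6-C8 rises to a double bond, and C8-C7 drops to a single bond. The new double bond is drawn trans, with the benzene ring on C6 opposite C7 on C8. C6 is no longer a stereocentre, and C7 is now a methylene group between C8 and N1.

By reaction energy is meant the difference between the reactant and the product, each at its lowest located minimum; one set of geometries, optimised at B3LYP-D3(BJ)/def2-SVP, serves both levels; all energies are electronic energies in the gas phase. This step's reaction energy is -22.7 kcal/mol at B3LYP-D3(BJ)/def2-SVP and -21.4 kcal/mol at B3LYP-D3(BJ)/def2-TZVP: the reaction energy shifts by +1.3 kcal/mol. Within the class, over 279 counted steps, the same change of level shifts the reaction energy by +1.6 kcal/mol in the median, by +0.6 kcal/mol to +2.5 kcal/mol in eight of ten; this step, one of those counted, lies inside that span. On a further step of the class, the estimate of the reaction energy at B3LYP-D3(BJ)/def2-TZVP is the value at B3LYP-D3(BJ)/def2-SVP plus 1.6 kcal/mol; 1.0 kcal/mol is the margin (how far that span reaches from its median); such a margin covers the move from one level to the other and says nothing of the error left at the second. For this step the rule yields -22.7 kcal/mol plus 1.6 kcal/mol, that is -21.1 kcal/mol; the calculation at B3LYP-D3(BJ)/def2-TZVP has -21.4 kcal/mol, a gap of 0.3 kcal/mol, inside the margin.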